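Which groups sit on or next to the reacting atoms? `Fc1c(F)c(F)c(C[C:7]#[CH:4])c(F)c1F` is a terminal alkyne. Its end carbon, C4, carries one hydrogen. Its inner carbon, C7, carries a methylene group, and that methylene joins the alkyne to a benzene ring with fluorine on all five of its free positions. `C[S:3][OH:9]` is methanesulfenic acid. Its sulfur, S3, carries a methyl group and the oxygen O9, and O9 carries the hydrogen H9.

What does the step do to these two molecules? It is drawn as `Fc1c(F)c(F)c(C[C:7]#[CH:4])c(F)c1F.C[S:3][OH:9]>>C[S@:3](/[CH:4]=[CH:7]/Cc1c(F)c(F)c(F)c(F)c1F)=[O:9]`.

The step drawn here, read from left to right, is a syn addition of a sulfenic acid to an alkyne over five centres, giving the vinyl sulfoxide.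

Which bonds change, and between which atoms? Two bonds form and one breaks. S3 bonds to the end carbon, and C4-S3 forms. H9 leaves O9 for the inner carbon: O9-H9 breaks and C7-H9 forms. The alkyne's triple bond between C7 and C4 is drawn as a double bond in the product.

What is new in the product, `C[S@@:3](=[O:9])/[CH:4]=[CH:7]/Cc1c(F)c(F)c(F)c(F)c1F`? C4 now bears S3 beside its own hydrogen, and C7 bears the former H9 beside the methylene group. O9 has lost its hydrogen, and the sulfur-oxygen bond is drawn double. S3 now bears three groups, the methyl group, O9 and C4, and is drawn as a stereocentre. Across the new double bond, H9 stands on the same side as S3, and the methylene group stands on the opposite side.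

The geometries come from B3LYP-D3(BJ)/def2-SVP; the barriers, electronic energies in the gas phase, count from the separated molecules.

The barrier of this step: 14.6 kcal/mol at B3LYP/def2-SVP; 8.2 kcal/mol at B3LYP-D3(BJ)/def2-SVP; the move, -6.4 kcal/mol.

Computed alike, 338 steps of its class show a median move of -6.4 kcal/mol; eight of ten are found in the span from -9.1 kcal/mol to -5.1 kcal/mol: this step lies inside that span.

On a next step computed alike the B3LYP/def2-SVP barrier and the class's median together estimate the barrier that B3LYP-D3(BJ)/def2-SVP would give, allowance 2.7 kcal/mol: among the steps counted the allowance covered eight of ten or more.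

The bare distance between this step's two barriers is 6.4 kcal/mol; after the median is added the sum, 8.2 kcal/mol, stands 0.0 kcal/mol away, within the allowance.

The 338 steps counted include this step.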